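`C/[C:8](C1OCCO1)=[S+:3]\[O-:6].FC(F)(F)[C:2]#[CH:4]>>C[C@@:8]1(C2OCCO2)[S:3][O:6][C:2](C(F)(F)F)=[CH:4]1`

`C/[C:8](CC#N)=[S+:3]\[O-:6].FC(F)(F)[C:2]#[CH:4]>>C[C@@:8]1(CC#N)[S:3][O:6][C:2](C(F)(F)F)=[CH:4]1`

The two reactions drawn here belong to one class: read from left to right, each is a 1,3-dipolar cycloaddition of a sulfine (a thiocarbonyl oxide) to an alkyne.

What stays the same in both reactions is the alkyne and the sulfine unit. The alkyne is terminal: C4 carries a hydrogen and C2 carries the trifluoromethyl group. In the sulfine, S3 stands between C8 and O6, with a double bond C8-S3, a formal positive charge on S3 and a formal negative charge on O6, and C8 also bears a methyl group. In the 1,3-dioxolan-2-yl member and the cyanomethyl member alike, two bonds form in the same step: C8-C4 and O6-C2. C8-S3 drops to a single bond, C4-C2 goes from a triple to a double bond, and the drawn formal charges disappear. The one group that is changed is the second substituent on C8, so it stands directly on an atom that gains a bond. In the 1,3-dioxolan-2-yl member this group is a saturated five-membered ring holding two oxygen atoms, joined to C8 through the ring carbon between those oxygens. In the cyanomethyl member it is a methylene carrying a cyano group, joined to C8 through the methylene carbon. Each product is a five-membered ring running C8, S3, O6, C2, C4 and closing back on C8, in which C8 is a saturated carbon with four single bonds.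

A gap is called only where it is larger than 1.0 kcal/mol; either member's barrier starts from the separated molecules; the energies at both levels rest on the geometries optimised at B3LYP-D3(BJ)/def2-SVP; the barriers are given in electronic energy, in the gas phase. The barriers at B3LYP-D3(BJ)/def2-SVP are 10.7 kcal/mol for the 1,3-dioxolan-2-yl member and 12.7 kcal/mol for the cyanomethyl member: the two lie 2.0 kcal/mol apart, and the 1,3-dioxolan-2-yl member has the lower barrier. At B3LYP-D3(BJ)/def2-TZVP one finds a barrier of 19.3 kcal/mol for the 1,3-dioxolan-2-yl member and of 20.3 kcal/mol for the cyanomethyl member: 1.0 kcal/mol apart, and so too close to call. Between B3LYP-D3(BJ)/def2-SVP and B3LYP-D3(BJ)/def2-TZVP the two barriers move by +8.6 kcal/mol (the 1,3-dioxolan-2-yl member) and +7.6 kcal/mol (the cyanomethyl member); taken as the cyanomethyl member's barrier less the 1,3-dioxolan-2-yl member's, the gap is +2.0 kcal/mol at B3LYP-D3(BJ)/def2-SVP and +1.0 kcal/mol at B3LYP-D3(BJ)/def2-TZVP, a move of 1.0 kcal/mol. Over 562 counted pairs, made of 457 reactions of this class, a gap moves by 0.6 kcal/mol in the median where a barrier moves by 8.1 kcal/mol (sizes alone), and by 1.0 kcal/mol or less in eight pairs of ten; 276 of the pairs have a gap that is called at B3LYP-D3(BJ)/def2-SVP: at B3LYP-D3(BJ)/def2-TZVP the order is kept in 217 of these, turned round in none and too close to call in 59; this pair is one of those counted. Where a further pair of the class comes in, carry the gap over from B3LYP-D3(BJ)/def2-SVP to B3LYP-D3(BJ)/def2-TZVP unchanged and allow 1.0 kcal/mol, which covers eight cases of ten; a single barrier is another matter: its median move, 8.1 kcal/mol, is at least twice the gap's, 0.6 kcal/mol; how true either level is lies outside these numbers. Here the gap moves by 1.0 kcal/mol, which is within the allowance of 1.0 kcal/mol; the order of the two is called at B3LYP-D3(BJ)/def2-SVP and too close to call at B3LYP-D3(BJ)/def2-TZVP.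

How often such an estimate holds was counted on some computed cases of the class; for further cases it may hold less often.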